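Start with what you can read off the drawing: `CO[C@H:3]1[CH:7]=[C:4](Cc2ccccc2)[C:1]1=O>>CO/[CH:3]=[CH:7]/[C:4](Cc1ccccc1)=[C:1]=O`. On the left stands a four-membered ring with a carbonyl group in it. C1 is the carbonyl carbon. On one side of it sits C3, which carries a methoxy group and one hydrogen; on the other side sits C4, which carries a benzyl group. C7 bears a single hydrogen and closes the ring between C3 and C4, and it is joined to C4 by the one double bond of the ring.

What stands on the right? An open chain, and the phenyl ring of the benzyl group is the one ring left. Walk along it from the methoxy end and you meet C3, C7, C4 and C1, then the oxygen of C1. That is the sequence these atoms had in the ring, so the ring has been cut at one edge. Which edge? The one that joined the carbonyl carbon to the carbon with the methoxy group. The chain ends in a ketene: C4 is doubly bonded to C1, and C1 is doubly bonded to its oxygen.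

Now count the changes, bond by bond. C1-C3 breaks. C1-C4 rises to a double bond. C7-C3 rises to a double bond. C4-C7 drops to a single bond. Does any new bond form between atoms that were apart on the left? None does. One molecule goes in and one comes out, with the same atoms, so the two structures are isomers. The substituents stay where they were: the methoxy group on C3, the benzyl group on C4, and one hydrogen each on C3 and C7. C3 is a stereocentre on the left and none on the right.

How high is the pass between these two structures? Energies are electronic, at B3LYP-D3(BJ)/def2-SVP; the barrier is counted from the minimum at the reactant end of the path; each number in a solvent rests on single points at the gas-phase geometries and is set against the gas phase; 0.5 kcal/mol or less counts as about the same. For this ring opening the calculation finds a barrier of 22.8 kcal/mol in the gas phase. In acetonitrile the conductor-like model raises the barrier by 0.1 kcal/mol and SMD raises it by 0.4 kcal/mol: both count as about the same as in the gas phase. In toluene the conductor-like model leaves the barrier unchanged to the tenth of a kcal/mol and SMD raises it by 0.4 kcal/mol: both count as about the same as in the gas phase. Acetonitrile and toluene leave the barrier about where the other does, 0.1 kcal/mol apart, both in the conductor-like model. Charges are IAO charges. The labelled atoms are the carbonyl carbon C1, the methoxy-bearing C3, the benzyl-bearing C4 and the ring carbon C7, and at them C1-C3 breaks, C1-C4 rises to a double bond, C7-C3 rises to a double bond and C4-C7 drops to a single bond. Signs aside, the labelled atoms bear about as much charge at the transition state as at the reactant end of the path. Of every 100 steps computed alike whose labelled atoms bear about as much charge, signs aside, at the transition state, acetonitrile in the conductor-like model lowers the barrier in 48, leaves it about the same in 35 and raises it in 17: this step is one of the 35 with about the same barrier; in SMD acetonitrile leaves this step's barrier about the same.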